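`COc1ccccc1[C:6](=[O:1])[C:4](C)(C)[C:7](=[O:3])[O-:5]`

C4 carries two methyl groups and stands between two carbonyl carbons: C6, a ketone carbon bearing an aryl ring with an ortho methoxy group, and C7, the carbon of a carboxylate. The reaction as drawn is `COc1ccccc1[C:6](=[O:1])[C:4](C)(C)[C:7](=[O:3])[O-:5]>>COc1ccccc1[C:6]([O-:1])=[C:4](C)C.[C:7](=[O:3])=[O:5]`. As drawn, from left to right, this step is a loss of carbon dioxide from a beta-keto carboxylate.

What changes in the bonds? One bond breaks, C7-C4, and C7 leaves with O3 and O5 as carbon dioxide. O5-C7 rises to a double bond. C4-C6 rises to a double bond, and C6-O1 drops to a single bond. The formal negative charge is drawn on O5 on the left and on O1 on the right.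

What might one expect from the structures alone? The forecaster reasoned that the ketone at C6 would be the main acceptor of the electron pair left on C4. It mistakenly thought that charge on O1 would spread into the carbonyl and partly into the ring; in fact the enolate's charge is shared between O1 and C4, and resonance cannot carry it into the ring on C6. The forecaster judged that the ortho methoxy group would make the enolate a bit less stabilized. The forecaster thought the two methyl groups on C4 would lower the barrier. The forecaster assumed that moving the charge off the carboxylate would cost some solvation, and that this would raise both the barrier and the product energy. The forecaster concluded that this would be a well-activated case. It expected the reaction to be slightly uphill in electronic energy, since it thought the release of carbon dioxide would be rewarded only by entropy.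

How high is the saddle point? An answer needs a convention first. The setting, unless another is named: electronic energy, ωB97M-V/def2-TZVP//B3LYP-D3(BJ)/ma-def2-SVP (with p functions on hydrogen), a conductor-like polarizable continuum model of water, with a barrier measured from the reactant at its lowest located minimum; the geometries were optimised in that medium too. The calculation gives a barrier of 23.8 kcal/mol at ωB97M-V/def2-TZVP//B3LYP-D3(BJ)/ma-def2-SVP (with p functions on hydrogen) in a conductor-like polarizable continuum model of water, in electronic energy, above the reactant at its lowest located minimum. The blind forecast of 23.0 kcal/mol for the barrier in electronic energy above the reactant at its lowest located minimum at ωB97M-V/def2-TZVP//B3LYP-D3(BJ)/ma-def2-SVP (with p functions on hydrogen) in a conductor-like polarizable continuum model of water was 0.8 kcal/mol too low, which counts as a hit.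

What happens to that figure as the kind of energy changes? Zero-point energy comes first, with a barrier of 21.4 kcal/mol at ωB97M-V/def2-TZVP//B3LYP-D3(BJ)/ma-def2-SVP (with p functions on hydrogen) in a conductor-like polarizable continuum model of water, in electronic energy with zero-point energy, above the reactant at its lowest located minimum. Enthalpy brings a barrier of 21.8 kcal/mol at ωB97M-V/def2-TZVP//B3LYP-D3(BJ)/ma-def2-SVP (with p functions on hydrogen) in a conductor-like polarizable continuum model of water, in enthalpy, above the reactant at its lowest located minimum. Harmonic free energy comes to a barrier of 21.4 kcal/mol at ωB97M-V/def2-TZVP//B3LYP-D3(BJ)/ma-def2-SVP (with p functions on hydrogen) in a conductor-like polarizable continuum model of water, in free energy (harmonic, 1 atm), above the reactant at its lowest located minimum. The low modes after Grimme give a barrier of 21.0 kcal/mol at ωB97M-V/def2-TZVP//B3LYP-D3(BJ)/ma-def2-SVP (with p functions on hydrogen) in a conductor-like polarizable continuum model of water, in free energy (low modes after Grimme, 1 atm), above the reactant at its lowest located minimum.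

The standard state of the free energy of a dissolved species is the fixed pressure or concentration to which that species is referred. Referred to concentration, the harmonic treatment gives a barrier of 21.4 kcal/mol at ωB97M-V/def2-TZVP//B3LYP-D3(BJ)/ma-def2-SVP (with p functions on hydrogen) in a conductor-like polarizable continuum model of water, in free energy (harmonic, 1 M), above the reactant at its lowest located minimum. The low-mode treatment on that reference gives a barrier of 21.0 kcal/mol at ωB97M-V/def2-TZVP//B3LYP-D3(BJ)/ma-def2-SVP (with p functions on hydrogen) in a conductor-like polarizable continuum model of water, in free energy (low modes after Grimme, 1 M), above the reactant at its lowest located minimum.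

What do other levels make of the same geometries? The barrier in electronic energy above the reactant at its lowest located minimum in a conductor-like polarizable continuum model of water, always with the saddle point and the minima on both sides as optimised at B3LYP-D3(BJ)/ma-def2-SVP (with p functions on hydrogen), comes to 21.9 kcal/mol at B3LYP-D3(BJ)/ma-def2-SVP (with p functions on hydrogen), 21.6 kcal/mol at PBE0-D3(BJ)/def2-TZVP, 23.0 kcal/mol at ωB97X-D/def2-TZVP and 23.8 kcal/mol at ωB97M-V/def2-TZVP.

Where does the step lead? The path spans a 19.2 kcal/mol reaction energy at B3LYP-D3(BJ)/ma-def2-SVP (with p functions on hydrogen) in a conductor-like polarizable continuum model of water, in electronic energy, between the minima at the two ends of the path. Rescoring gives a 19.5 kcal/mol reaction energy at ωB97M-V/def2-TZVP//B3LYP-D3(BJ)/ma-def2-SVP (with p functions on hydrogen) in a conductor-like polarizable continuum model of water, in electronic energy, between the minima at the two ends of the path. Full separation gives a 26.5 kcal/mol reaction energy at ωB97M-V/def2-TZVP//B3LYP-D3(BJ)/ma-def2-SVP (with p functions on hydrogen) in a conductor-like polarizable continuum model of water, in electronic energy, between the separate, relaxed molecules of the two sides. The blind forecast of 4.0 kcal/mol for the reaction energy in electronic energy between the separate, relaxed molecules of the two sides at ωB97M-V/def2-TZVP//B3LYP-D3(BJ)/ma-def2-SVP (with p functions on hydrogen) in a conductor-like polarizable continuum model of water was 22.5 kcal/mol too low.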